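What happens to the atoms of these two molecules when they become one, and which bonds change?

The step as drawn is `C[c:9]1[n:10][n:8][cH:5][n:7][n:4]1.Br[C:11]#[CH:1]>>C[C@:9]12[N:10]=[N:8][C@H:5]([N:7]=[N:4]1)[CH:1]=[C:11]2Br`.

The step drawn here, read from left to right, is a Diels-Alder reaction of an azine with an alkyne.

Start with the reacting atoms. In the azine `C[c:9]1[n:10][n:8][cH:5][n:7][n:4]1`, a six-membered ring of two carbons and four nitrogens, C9 carries a methyl group and C5, across the ring, carries a hydrogen. In the alkyne `[CH:1]#[C:11]Br`, C11 carries a bromine and C1 carries a hydrogen.

The new bonds join the two ring carbons to the two alkyne carbons: C9-C11 forms between the methyl-bearing and the bromine-bearing carbon, and C5-C1 forms between the two hydrogen-bearing carbons. No bond of either molecule is gone on the product side; the drawing shows changes of order instead. C11-C1, the triple bond of the alkyne, drops to a double bond. In the ring, C9-N4, C9-N10, N7-C5 and N8-C5 each drop to a single bond, while N4-N7 and N10-N8 each rise to a double bond.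

The product `C[C@:9]12[N:4]=[N:7][C@H:5]([CH:1]=[C:11]1Br)[N:8]=[N:10]2` is one bicyclic molecule: C9 and C5 are its bridgeheads, and three two-atom bridges link them, two of nitrogen and one of carbon.

Energies, geometries and harmonic frequencies alike come from B3LYP-D3(BJ)/def2-SVP, gas phase; the class is one in which two molecules become one; both reaction energies are differences between the separate, relaxed molecules of the two sides, product side less reactant side; each species counts as an ideal gas at 1 atm, 298.15 K; what is called the entropy term is minus the temperature times the change of entropy: plus where entropy is lost, minus where it is gained. A correction of +17.7 kcal/mol leads from this step's reaction energy of -45.3 kcal/mol in electronic energy to -27.6 kcal/mol in free energy. One molecule is left where two moved and turned freely, their lost motion now vibration: the entropy term alone comes to +15.8 kcal/mol; zero-point energy and thermal enthalpy make up the other +1.9 kcal/mol of the correction. Class aside, over 30,148 computed steps in which two molecules become one, none larger than 28 non-hydrogen atoms, the correction has a median of +18.1 kcal/mol, and four in five lie between +16.0 kcal/mol and +19.8 kcal/mol; without a class to go by, the rule by the count of molecules gives the estimate: the electronic reaction energy plus 18.1 kcal/mol, with a margin of 2.1 kcal/mol. That count is mostly of cycloadditions, though, and a whole class of any kind can lie outside its margin, often at about 15 kcal/mol. Taken by itself, this class has 182 counted steps with a median correction of +17.7 kcal/mol, and +15.7 kcal/mol to +19.3 kcal/mol holds four in five; the step told here stands inside that range. The class's rule gives a further step's reaction energy in free energy as its electronic reaction energy plus 17.7 kcal/mol, and its margin is 2.0 kcal/mol (how far that range reaches from its median: at least four in five of the counted steps stay within that margin); the margins told here describe the correction's spread, not the reaction energy's accuracy. On this step, by the count of molecules alone, -45.3 kcal/mol plus 18.1 kcal/mol gives -27.2 kcal/mol, which lies 0.4 kcal/mol from the computed -27.6 kcal/mol: inside the count's margin of 2.1 kcal/mol. The class's rule on this step: -45.3 kcal/mol plus 17.7 kcal/mol gives -27.6 kcal/mol, which is the computed value to the tenth; on this step the class's rule is the closer of the two.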